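Notes to self on a fragmentation step, read from the drawing. The reactant is `[H]/N=C\[C:6](=[CH2:2])[CH2:1][CH:5](C)[NH2:4]`. C5 carries a methyl group and the amino nitrogen N4, and N4 holds H4. C5 is joined to the methylene C1, C1 is joined to C6, and C6 bears two things: the terminal methylene C2 as a double bond and an imine carbon that takes no part in the bond changes. So the chain H4, N4, C5, C1, C6, C2 is there in the drawing, with H4 at one end and C2 at the other.

The products are `[H]/[N:4]=[CH:5]\C` and `[H]/N=C\[C:6]([CH3:2])=[CH2:1]`. Reading across: C2-H4 forms, N4-H4 breaks, C5-C1 breaks. The drawn bonds shift along with that. C5-N4 rises to a double bond, C1-C6 rises to a double bond, and C6-C2 drops to a single bond. C2 ends as a methyl group and C1 ends as the new terminal methylene. At the transition state the reacting atoms form a ring of six atoms.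

Questions to carry along the path. Does the path have one stage or several? Where does the transition state lie? How far has each of the three forming and breaking bonds come there? How high is the barrier?

Conventions before any number: the charges are IAO charges and the bond orders are of Wiberg's kind, in the IAO basis. Also, the level is B3LYP-D3(BJ)/def2-SVP in the gas phase and the energies are given in electronic energy, unless something else is named; a barrier is counted from the minimum at the reactant end of the path.

On the shape of the profile, the path has a single stage.

Now walk from the reactant end. The things to look at are the distance from H4 to C2, the hold of N4 on H4, and the carbon-carbon bond between C5 and C1. At a point on the way up, 26% into the stretch of the path in which the bonds change, the electronic energy at B3LYP-D3(BJ)/def2-SVP in the gas phase stands at 29.1 kcal/mol above the minimum at the reactant end of the path; C2-H4 is 1.96 Å long (bond order 0.05), N4-H4 is 1.03 Å long (0.86), C5-C1 is 2.06 Å long (0.68).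

Next to look at is the top of the profile, with the same three bonds. As for its place, the transition state comes at 56% of the stretch of the path in which the bonds change. There, 56% into the stretch of the path in which the bonds change, the electronic energy at B3LYP-D3(BJ)/def2-SVP in the gas phase stands at 45.1 kcal/mol above the minimum at the reactant end of the path; C2-H4 is 1.41 Å long (bond order 0.41), N4-H4 is 1.28 Å long (0.49), C5-C1 is 2.32 Å long (0.32).

How do the three bonds compare at that point? For the two bonds to H4, at the transition state, N4-H4 and C2-H4 are about equally far along. For the carbon-carbon bond against the new bond to hydrogen, at the transition state, C5-C1 is further along than C2-H4. Against the old one, at the transition state, N4-H4 is less advanced than C5-C1. As an overall placement, judged by how far the bond changes have come, the transition state is central.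

Last, the height. The path's own top corresponds to a barrier in electronic energy above the minimum at the reactant end of the path at B3LYP-D3(BJ)/def2-SVP in the gas phase that comes to 45.1 kcal/mol. A single-point energy on the same geometries yields a barrier in electronic energy above the minimum at the reactant end of the path at ωB97M-V/def2-TZVP//B3LYP-D3(BJ)/def2-SVP in the gas phase that comes to 52.8 kcal/mol.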